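On seeing the two structures, the forecaster thought of a nitrogen walking from one end of a three-carbon unit to the other. The drawn change is easily read. In `C=[C:2]1[C:8](C)=[C:1](N)C[NH:4]1` the ring has five members, and N4 is joined to C2, which also carries the exocyclic methylene group. In `C=[C:2]=[C:8](C)[C@@:1]1(N)C[NH:4]1` the ring has three members, made of C1, N4 and the ring methylene carbon, and a chain of two cumulated double bonds hangs from C1. N4-C1 forms and N4-C2 breaks. C1-C8 drops to a single bond, and C2-C8 rises to a double bond.

The forecaster reasoned that such a shift across C2, C8 and C1 would have to run through a tight bridged arrangement in which N4 touches both carbons. It reasoned that this kind of migration should be disfavoured by its orbitals. The forecaster judged the product to be much the poorer in energy. It argued that a three-membered ring would be costly, that the cumulated double bonds should be worth less than the conjugated diene they replace, and that the amino group on C1 would lose its conjugation once C1 turns tetrahedral. In the forecaster's view the methyl group on C8 and the amino group on C1 could offer only a small relief. From these points the forecaster concluded that the barrier should be very high. The forecaster inferred from the costly product that the transition state would be late, with C1 already pyramidal. It reasoned that the two partial bonds to N4 should be of like length, and that the forming one would be somewhat the shorter.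

Geometry comes up at once, because the reacting atoms form a ring of four atoms at the saddle point. For the new bond the optimised structure has N4-C1 measuring 2.18 Å at the transition state, against N4-C1 measuring 1.47 Å at the product end of the path. The blind forecast of 1.95 Å for N4-C1 at the transition state came out 0.23 Å too short. The departing bond starts as N4-C2 measuring 1.40 Å at the reactant end of the path, and the saddle point shows N4-C2 measuring 2.39 Å at the transition state. On this second distance, the forecast of 2.10 Å for N4-C2 came out 0.29 Å too short.

How far each bond has come is a matter of bond orders, and a convention is needed: the bond orders are of Wiberg's kind, in the IAO basis and the charges are IAO charges. Computed for the two bonds to nitrogen are N4-C1 with a bond order of 0.36 at the transition state and N4-C2 with a bond order of 0.27. The carbon frame shows C1-C8 with a bond order of 1.14 and C2-C8 with a bond order of 1.66. Expressed as progress, N4-C1 has made 38% of its change in bond order, whereas N4-C2 has made 76% of its change in bond order. The migrating nitrogen carries a charge of -0.35 e on N4 at the reactant end of the path and a charge of -0.54 e on N4 at the transition state. As an overall gauge, the two forming and breaking bonds have made 57% of their change in bond order on average. Where the saddle point lies along the path can then be said: the blind forecast that the transition state would be late does not hold: the transition state is central.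

There remains the energy, for which one convention applies: unless something else is named, an energy here is an electronic energy at B3LYP-D3(BJ)/def2-SVP in the gas phase, and a barrier is counted from the minimum at the reactant end of the path. Between the two minima the calculation finds a reaction energy of 53.1 kcal/mol in electronic energy between the minima at the two ends of the path at B3LYP-D3(BJ)/def2-SVP in the gas phase. Single points on the same structures yield a barrier in electronic energy above the minimum at the reactant end of the path at M06-2X/def2-TZVP//B3LYP-D3(BJ)/def2-SVP in the gas phase that comes to 90.3 kcal/mol. A second functional returns a barrier in electronic energy above the minimum at the reactant end of the path at ωB97M-V/def2-TZVP//B3LYP-D3(BJ)/def2-SVP in the gas phase that comes to 89.0 kcal/mol. At the level of the geometries themselves the climb is a barrier in electronic energy above the minimum at the reactant end of the path at B3LYP-D3(BJ)/def2-SVP in the gas phase that comes to 86.0 kcal/mol. The blind forecast of 50.0 kcal/mol for the barrier in electronic energy above the minimum at the reactant end of the path at B3LYP-D3(BJ)/def2-SVP in the gas phase came out 36.0 kcal/mol too low.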